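The reaction as drawn is `C=C/[CH:9]=[CH:3]\[CH:6]=[C:7](\Cl)[CH2:5]C(F)(F)F>>C=C[CH2:9]/[CH:3]=[CH:6]\[C:7](Cl)=[CH:5]\C(F)(F)F`. In the reactant H5 sits on C5, a saturated carbon that also carries the trifluoromethyl group. Next to C5 stands C7, which carries the chlorine and is double-bonded to C6. From C6 a single bond runs to C3, and C3 is double-bonded to C9, which carries the vinyl group.

H5-C5 breaks and H5-C9 forms. C5-C7 rises to a double bond and C6-C3 rises to a double bond, while C7-C6 drops to a single bond and C3-C9 drops to a single bond. As drawn, from left to right, this step is a [1,5]-sigmatropic hydrogen shift.

What should the structures lead one to anticipate? The forecaster reasoned that the trifluoromethyl group on C5 would make H5 more acidic and weaken the bond to it. The forecaster judged that the chlorine on C7 would help spread developing charge over the shifting pi system. It expected the vinyl group on C9 to extend conjugation at the transition state. An unactivated shift in a simple diene should be costly, and these features should lower that cost somewhat.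

For the energy of the step, the forecaster reasoned that the reactant would lose conjugation across its three double bonds. It expected an isolated terminal alkene beside a chlorodiene in the product. A trifluoromethyl group on an alkene carbon should bring no stabilisation, so the step should be uphill.

How high is the climb? Energies are given in electronic energy at ωB97M-V/def2-TZVP//B3LYP-D3(BJ)/def2-SVP in the gas phase, unless something else is named, and a barrier is counted from the reactant at its lowest located minimum. The calculation arrives at a barrier in electronic energy above the reactant at its lowest located minimum at ωB97M-V/def2-TZVP//B3LYP-D3(BJ)/def2-SVP in the gas phase that comes to 44.8 kcal/mol. The blind forecast of 33.0 kcal/mol for the barrier in electronic energy above the reactant at its lowest located minimum at ωB97M-V/def2-TZVP//B3LYP-D3(BJ)/def2-SVP in the gas phase was 11.8 kcal/mol too low.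

What does that number become in other kinds of energy? Zero-point energy brings a barrier in electronic energy with zero-point energy above the reactant at its lowest located minimum at ωB97M-V/def2-TZVP//B3LYP-D3(BJ)/def2-SVP in the gas phase that comes to 41.2 kcal/mol. Enthalpy gives a barrier in enthalpy above the reactant at its lowest located minimum at ωB97M-V/def2-TZVP//B3LYP-D3(BJ)/def2-SVP in the gas phase that comes to 40.7 kcal/mol. Free energy in its harmonic form gives a barrier in free energy (harmonic, 1 atm) above the reactant at its lowest located minimum at ωB97M-V/def2-TZVP//B3LYP-D3(BJ)/def2-SVP in the gas phase that comes to 42.7 kcal/mol. The low modes after Grimme give a barrier in free energy (low modes after Grimme, 1 atm) above the reactant at its lowest located minimum at ωB97M-V/def2-TZVP//B3LYP-D3(BJ)/def2-SVP in the gas phase that comes to 42.1 kcal/mol.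

The standard state of a free energy for a dissolved species names the reference concentration at which that free energy is quoted. Quoted at a molar standard state, the harmonic treatment gives a barrier in free energy (harmonic, 1 M) above the reactant at its lowest located minimum at ωB97M-V/def2-TZVP//B3LYP-D3(BJ)/def2-SVP in the gas phase that comes to 42.7 kcal/mol. The treatment of low modes after Grimme gives a barrier in free energy (low modes after Grimme, 1 M) above the reactant at its lowest located minimum at ωB97M-V/def2-TZVP//B3LYP-D3(BJ)/def2-SVP in the gas phase that comes to 42.1 kcal/mol.

What do other levels of theory give on the same structures? Keeping the structures of the saddle point and of the minima on both sides as B3LYP-D3(BJ)/def2-SVP gave them, the barrier in electronic energy above the reactant at its lowest located minimum in the gas phase is 42.5 kcal/mol at B3LYP-D3(BJ)/def2-SVP, 44.1 kcal/mol at B3LYP-D3(BJ)/def2-TZVP, 45.8 kcal/mol at M06-2X/def2-TZVP and 44.8 kcal/mol at ωB97M-V/def2-TZVP. Going from B3LYP-D3(BJ)/def2-SVP to B3LYP-D3(BJ)/def2-TZVP//B3LYP-D3(BJ)/def2-SVP, in electronic energy in the gas phase, raises the barrier, counted from the reactant at its lowest located minimum, by 1.6 kcal/mol. Going from B3LYP-D3(BJ)/def2-SVP to M06-2X/def2-TZVP//B3LYP-D3(BJ)/def2-SVP, in electronic energy in the gas phase, raises the barrier, counted from the reactant at its lowest located minimum, by 3.3 kcal/mol.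

Where does the step lead? The path ends with a 2.9 kcal/mol reaction energy in electronic energy between the minima at the two ends of the path at ωB97M-V/def2-TZVP//B3LYP-D3(BJ)/def2-SVP in the gas phase. The same minima carry a 5.0 kcal/mol reaction energy in electronic energy between the minima at the two ends of the path at B3LYP-D3(BJ)/def2-SVP in the gas phase. The two sides show a 9.1 kcal/mol reaction energy in electronic energy between the separate, relaxed molecules of the two sides at ωB97M-V/def2-TZVP//B3LYP-D3(BJ)/def2-SVP in the gas phase. The blind forecast of 4.0 kcal/mol for the reaction energy in electronic energy between the separate, relaxed molecules of the two sides at ωB97M-V/def2-TZVP//B3LYP-D3(BJ)/def2-SVP in the gas phase was 5.1 kcal/mol too low.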